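On seeing the two reactants, `CC[C:8]#[N:7]` and `C[CH2:5][NH:2]C`, the forecaster thought of an alkyl group handed from one nitrogen to another. The forecaster pictured C5 partly bonded to both nitrogens inside a tight ring. It reasoned that an ordinary alkyl carbon has no help in leaving N2, so that this transfer should set the cost. The barrier was therefore expected to be very high. The forecaster argued that a barrier of such height would not go with an early transition state, and its guess was a central one. The attack of N2 on C8 was thought to be the easier part, so the forecaster expected that contact to be close. The forecaster judged the attachment of C5 to N7 the difficult part and expected that distance to be long.

What do the drawn structures themselves say? In the labelled reaction `CC[C:8]#[N:7].C[NH:2][CH2:5]C>>CC/[C:8](=[N:7]/[CH2:5]C)[NH:2]C` two bonds are new in the product, and one bond of the amine is gone. N2-C8 forms. C5-N7 forms. C5-N2 breaks. The triple bond of the cyano group is drawn as a double bond in the product `C[CH2:5]/[N:7]=[C:8](/CC)[NH:2]C`. The four reacting atoms N2, C8, N7 and C5 make a ring of four at the saddle point.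

Which distances must be known to judge the picture at the saddle point? The calculation gives 1.51 Å for N2-C8 and 2.36 Å for C5-N7 and 2.12 Å for C5-N2 at the transition state. Distances alone leave open how much bonding each contact carries, and a definition is needed here: by bond order is meant the Wiberg bond order in the IAO basis, by charge the IAO charge, at B3LYP-D3(BJ)/def2-SVP on the data set's geometries. With that in hand the calculation gives a bond order of 0.85 for N2-C8 at the transition state, a bond order of 0.39 for C5-N7 and a bond order of 0.43 for C5-N2. The cyano group's own bond shows a bond order of 2.10 for C8-N7. How far has each of the two new bonds changed? On that point N2-C8 has made 80% of its change in bond order, and C5-N7 has made 38% of its change in bond order. For the bond of the amine, C5-N2 has made 58% of its change in bond order. As an overall figure, on average the three forming and breaking bonds stand at 59% of their change in bond order.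

How high does the saddle point stand, and by what convention is that stated? Here energies are given in electronic energy at B3LYP-D3/TZVP in the gas phase, unless something else is named, and a barrier is counted from the separate reactants, each as the data set optimised it on its own. Bond orders and charges are ours, at B3LYP-D3(BJ)/def2-SVP on the geometries of the RGD1 data set; the energies are that set's own, at B3LYP-D3/TZVP; the set assigned the saddle point to this reaction with a trained classifier, and it reports no path followed from it at a DFT level. The calculation gives a 77.0 kcal/mol barrier in electronic energy at B3LYP-D3/TZVP in the gas phase (above the separate reactants, each as the data set optimised it on its own). For the two sides of the reaction it gives a reaction energy of -10.0 kcal/mol in electronic energy at B3LYP-D3/TZVP in the gas phase (between the molecules of the two sides, each as the data set optimised it on its own). For the way back it gives a reverse barrier in electronic energy at B3LYP-D3/TZVP in the gas phase (above the product as the data set optimised it on its own) that comes to 87.1 kcal/mol.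

Now the verdicts, item by item. On the height: the blind forecast of 55.0 kcal/mol for the barrier in electronic energy at B3LYP-D3/TZVP in the gas phase (above the separate reactants, each as the data set optimised it on its own) came out 22.0 kcal/mol too low. On the character of the saddle point: the blind forecast that the transition state would be central holds: the saddle point is central. On the contact between the amine nitrogen and the cyano carbon: the blind forecast of 1.75 Å for N2-C8 at the transition state came out 0.24 Å too long. On the contact between the ethyl carbon and the cyano nitrogen: the forecast of 2.05 Å for C5-N7 came out 0.31 Å too short.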